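`C[C:4](=[O:7])[C:8](c1ccco1)=[C:9]=[O:6].FC(F)(F)[CH:1]=[O:10]`

An acetyl group and a furan ring sit on C8, right beside the ketene carbon C9, and a trifluoromethyl group sits on the aldehyde carbon C1, in this reaction: `C[C:4](=[O:7])[C:8](c1ccco1)=[C:9]=[O:6].FC(F)(F)[CH:1]=[O:10]>>C[C:4]1=[C:8](c2ccco2)[C:9](=[O:6])[O:10][C@@H:1](C(F)(F)F)[O:7]1`. As drawn, from left to right, this step is a [4+2] cycloaddition of an alpha-oxoketene with a carbonyl compound to a 1,3-dioxin-4-one. The left side holds two molecules. `C[C:4](=[O:7])[C:8](=[C:9]=[O:6])c1ccco1` is the ketene: C9 carries O6 and has a double bond to C8, and C8 is also bonded to the furan ring through the ring carbon next to the furan oxygen. The acetyl group on C8 is made up of the ketone carbon C4, its oxygen O7 and a methyl group. `[O:10]=[CH:1]C(F)(F)F` is trifluoroacetaldehyde: C1 carries one hydrogen, the trifluoromethyl group and the doubly bonded oxygen O10. The right side holds one molecule, `C[C:4]1=[C:8](c2ccco2)[C:9](=[O:6])[O:10][C@@H:1](C(F)(F)F)[O:7]1`. Its new ring has six members, four carbons and two oxygens. Two bonds are new on the product side. O7-C1 forms, joining the ketone oxygen to the aldehyde carbon. C9-O10 forms, joining the ketene carbon to the aldehyde oxygen. The drawing has no bond that breaks outright. O7-C4 drops to a single bond, C1-O10 drops to a single bond, and C8-C9 drops to a single bond. C4-C8 rises to a double bond. In the product, C9 is a carbonyl carbon bonded to C8, O6 and O10. C1 is a stereocentre there, with four different groups: the hydrogen, the trifluoromethyl group, O7 and O10. All energies are electronic energies in the gas phase; a reaction energy is the difference between the separate, relaxed molecules of the two sides; one set of geometries, optimised at B3LYP-D3(BJ)/def2-SVP, serves both levels. At B3LYP/def2-SVP this step's reaction energy is -32.7 kcal/mol; at B3LYP-D3(BJ)/def2-SVP it is -38.1 kcal/mol, a shift of -5.4 kcal/mol. In this class, with 473 steps counted, the shift has a median of -6.1 kcal/mol, eight of ten from -7.6 kcal/mol to -4.3 kcal/mol; this step is among those counted and lies inside that span. For a further step of this class, the reaction energy at B3LYP-D3(BJ)/def2-SVP is estimated as the one at B3LYP/def2-SVP less 6.1 kcal/mol, allowing 1.8 kcal/mol, as far as that span reaches from the median; that margin is on the change of level alone. Applied to this step, the rule turns -32.7 kcal/mol into -38.8 kcal/mol (less 6.1 kcal/mol), against -38.1 kcal/mol at B3LYP-D3(BJ)/def2-SVP, a gap of 0.7 kcal/mol, inside the margin.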